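`CC(C)[C@H:3]([CH:4]=[CH2:7])[N+:8](C)(C)[O-:5]>>CC(C)/[CH:3]=[CH:4]/[CH2:7][O:5][N:8](C)C`

`C[N+:8](C)([C@@H:3](c1ccc(Br)cc1)[CH:4]=[CH2:7])[O-:5]>>C[N:8](C)[O:5][CH2:7]/[CH:4]=[CH:3]/c1ccc(Br)cc1`

Taken from left to right as drawn, each of the two reactions is a [2,3]-Meisenheimer rearrangement of an allylic amine oxide.

Same in both: a three-carbon allyl chain, C3, C4 and C7, and a dimethylated nitrogen N8 with its oxygen O5, and the same bonds change in each. Left-hand side, for the isopropyl member and the 4-bromophenyl member alike: an amine oxide. N8 carries a formal positive charge, two methyl groups, O5 with a formal negative charge, and C3. C3 is a stereocentre with one hydrogen, and its vinyl group runs through C4 to the terminal methylene carbon C7. Right-hand side: a neutral molecule in which O5 links N8 to C7, and both formal charges are gone. Note for later: the right-hand side has a new bond, C7-O5, and C3-N8 is lost. C4-C3 rises to a double bond, and C7-C4 drops to a single bond, which also removes the stereocentre at C3.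

The one changed group is the substituent on C3: isopropyl in the isopropyl member, 4-bromophenyl in the 4-bromophenyl member. On both sides it sits directly on an atom whose bonds change: on the left C3 holds N8 as well, and on the right C3 is the alkene carbon double-bonded to C4.

A difference of 1.0 kcal/mol or less is too close to call; above that, the lower reaction energy is the more negative or less positive one; the reaction energies compared are electronic ones, from the single level B3LYP-D3(BJ)/def2-SVP; a reaction energy is, for both members, the difference between the reactant and the product, each at its lowest located minimum, left-hand side subtracted from right-hand side; the same structures, those optimised in the gas phase, are used in both media.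

The isopropyl member's reaction energy in the gas phase amounts to -17.4 kcal/mol, the 4-bromophenyl member's to -18.4 kcal/mol: a difference of 1.0 kcal/mol, too close to call.

Taken in a conductor-like polarizable continuum model of acetonitrile, the reaction energy is -11.1 kcal/mol in the isopropyl member's case and -12.9 kcal/mol in the 4-bromophenyl member's: a difference of 1.8 kcal/mol, and the 4-bromophenyl member lies lower.

The difference, the 4-bromophenyl member's reaction energy less the isopropyl member's, is what a formal exchange would cost or give: the 4-bromophenyl member's reaction forwards together with the isopropyl member's backwards.

The step from the gas phase to the conductor-like model of acetonitrile changes the reaction energy of the isopropyl member by +6.3 kcal/mol and that of the 4-bromophenyl member by +5.5 kcal/mol; that takes the difference from -1.0 kcal/mol to -1.8 kcal/mol: a change of 0.8 kcal/mol.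

In this class, where 128 pairs of 81 reactions are counted, the median sizes are 6.6 kcal/mol for the shift of a reaction energy and 0.8 kcal/mol for the change of a difference; in eight pairs out of ten the change stays at 1.3 kcal/mol or less; for the 81 pairs that can be ranked in the gas phase, the ranking in the conductor-like model of acetonitrile is the same in 72, reversed in none and too close to call in 9; this pair is one of the pairs counted for the class.

In the case of one more pair from this class, the difference in the gas phase serves as the estimate in the conductor-like model of acetonitrile, to within 1.3 kcal/mol eight times out of ten; the ranking is kept in 72 of 81 ranked pairs; one reaction energy alone shifts by 6.6 kcal/mol in the median, at least double the 0.8 kcal/mol of a difference; the accuracy of the continuum model is not what these counts test.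

In this pair the difference changes by 0.8 kcal/mol, within the rule's 1.3 kcal/mol; and a ranking is possible in the conductor-like model of acetonitrile (the 4-bromophenyl member lower) but not in the gas phase.

How often such an estimate holds was counted on some computed cases of the class; for further cases it may hold less often.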